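`[CH2:9]=[CH:7][CH:5]=[CH2:2].CCOC(=O)[C:3]#[C:1]CC`

The question is how high the barrier of this step lies and what that number means, given that one saddle point can be quoted in several ways.

As drawn, C3 of the alkyne carries the ester group and C1 carries an ethyl group, while the diene bears no substituent, with C2 and C9 as its methylene ends next to C5 and C7. The reaction as drawn is `[CH2:9]=[CH:7][CH:5]=[CH2:2].CCOC(=O)[C:3]#[C:1]CC>>CCOC(=O)[C:3]1=[C:1](CC)[CH2:9][CH:7]=[CH:5][CH2:2]1`. As drawn, from left to right, this step is a Diels-Alder reaction with an alkyne as the dienophile. Turning an acyl group about its bond to the alkyne carbon can give more than one saddle point, and only one of them is given here, so its barrier is not shown to be the lowest; in a check of twelve reactions of ester and ketone alkynes (b3lyp-d3bj with def2-svp, three starts each, one group turned) two or three were found, the next about as high as the lowest on ten.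

Two bonds form, C9-C1 and C2-C3, and they close a ring of six atoms in the product. C1-C3 drops to a double bond, C7-C5 rises to a double bond, and C9-C7 and C5-C2 drop to single bonds.

From the structures alone one would expect the ester group on C3 to activate the alkyne. The forecaster reasoned that this group should lower the energy of the accepting orbital. The ethyl group on C1 was expected to raise the barrier as a weak donor. With one activating group and an unsubstituted diene, the barrier should lie below that of an unactivated alkyne and above that of a doubly activated dienophile. For the reaction energy, the forecaster reasoned that two pi bonds would be traded for two new sigma bonds. It expected that exchange to release more energy than the same exchange with an alkene in place of the alkyne.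

Unless something else is named, barriers are counted from the separated molecules and given in electronic energy, in the gas phase, at ωB97M-V/def2-TZVP//B3LYP-D3(BJ)/def2-SVP. The calculation gives a 20.3 kcal/mol barrier above the separated molecules, in electronic energy at ωB97M-V/def2-TZVP//B3LYP-D3(BJ)/def2-SVP in the gas phase. Concerning the height of the saddle point, the blind forecast of 22.0 kcal/mol for the barrier in electronic energy above the separated molecules at ωB97M-V/def2-TZVP//B3LYP-D3(BJ)/def2-SVP in the gas phase came out 1.7 kcal/mol too high, which counts as a hit.

Now the kinds of energy, one after the other. Zero-point energy is the first correction, and it yields a 21.7 kcal/mol barrier above the separated molecules, in electronic energy with zero-point energy at ωB97M-V/def2-TZVP//B3LYP-D3(BJ)/def2-SVP in the gas phase.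

The next quantity is the heat taken up at constant pressure in reaching the saddle point, with the thermal motion of the molecules counted in. For this step the calculation reports a 21.0 kcal/mol barrier above the separated molecules, in enthalpy at ωB97M-V/def2-TZVP//B3LYP-D3(BJ)/def2-SVP in the gas phase. The barrier, counted from the separated molecules, moves by 0.7 kcal/mol when enthalpy takes the place of electronic energy at B3LYP-D3(BJ)/def2-SVP in the gas phase: the two values count as about the same.

Free energy comes next, with a 34.6 kcal/mol barrier above the separated molecules, in free energy (harmonic, 1 atm) at ωB97M-V/def2-TZVP//B3LYP-D3(BJ)/def2-SVP in the gas phase. The barrier, counted from the separated molecules, rises by 14.3 kcal/mol when free energy (harmonic, 1 atm) takes the place of electronic energy at B3LYP-D3(BJ)/def2-SVP in the gas phase. Grimme's treatment of the low modes leads to a 34.9 kcal/mol barrier above the separated molecules, in free energy (low modes after Grimme, 1 atm) at ωB97M-V/def2-TZVP//B3LYP-D3(BJ)/def2-SVP in the gas phase.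

The standard state is the last thing to vary. On the other standard state the harmonic treatment yields a 32.7 kcal/mol barrier above the separated molecules, in free energy (harmonic, 1 M) at ωB97M-V/def2-TZVP//B3LYP-D3(BJ)/def2-SVP in the gas phase. The treatment of the low modes on that same standard state yields a 33.0 kcal/mol barrier above the separated molecules, in free energy (low modes after Grimme, 1 M) at ωB97M-V/def2-TZVP//B3LYP-D3(BJ)/def2-SVP in the gas phase.

Where the step leads is the last point. The step ends in a -65.0 kcal/mol reaction energy between the separate, relaxed molecules of the two sides, in electronic energy at ωB97M-V/def2-TZVP//B3LYP-D3(BJ)/def2-SVP in the gas phase. The blind forecast of -50.0 kcal/mol for the reaction energy in electronic energy between the separate, relaxed molecules of the two sides at ωB97M-V/def2-TZVP//B3LYP-D3(BJ)/def2-SVP in the gas phase came out 15.0 kcal/mol too high. The path shows a -63.7 kcal/mol reaction energy between the minima at the two ends of the path, in electronic energy at ωB97M-V/def2-TZVP//B3LYP-D3(BJ)/def2-SVP in the gas phase. The same path also carries a -64.0 kcal/mol reaction energy between the minima at the two ends of the path, in electronic energy at B3LYP-D3(BJ)/def2-SVP in the gas phase.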